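`C[CH2:3][OH:7].C[C@H](c1ccncc1)[CH:2]=[O:1]`

I start with what is drawn. C3 bears a methyl group, O7, H3 and one further hydrogen. O7 carries H7, so this end is an alcohol. C2 is an aldehyde carbon, with a double bond to O1 and one hydrogen of its own. The carbon next to C2 bears a methyl group, a hydrogen and a pyridyl ring.

I write the reaction down: `C[CH2:3][OH:7].C[C@H](c1ccncc1)[CH:2]=[O:1]>>C[CH:3]=[O:7].C[C@H](c1ccncc1)[CH2:2][OH:1]`.

As drawn, from left to right, this step is an uncatalysed transfer of two hydrogens from an alcohol to a carbonyl group.

I list the bonds. Two bonds form: H3-C2 and H7-O1. Two break: H3-C3 and O7-H7. C3-O7 rises to a double bond. C2-O1 drops to a single bond.

Now the forecaster's reasoning, which I keep apart from the result. The forecaster reasoned that H3 would leave a neutral carbon as a hydride. It reasoned that the carbonyl would be weakly polarised with no metal or acid present. The forecaster concluded that the barrier in the gas phase would be set by these two things. The forecaster reasoned that proton motion between two oxygens would be easy. It reasoned that O7 would take on alkoxide character once H7 had shifted toward O1, and that this would make H3 more hydridic. The forecaster concluded that H7-O1 would change before H3-C3. It expected a path in two stages around one saddle. The forecaster expected a central transition state because it judged the overall energy change to be small.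

Now I walk the path. Energies are given in electronic energy at B3LYP-D3(BJ)/def2-SVP in the gas phase and a barrier is counted from the complex of the two partners, unless something else is named. The bond orders are of Wiberg's kind, in the IAO basis and the charges are IAO charges.

Where do H3 and H7 stand? At 2% of the stretch of the path in which the bonds change, the electronic energy at B3LYP-D3(BJ)/def2-SVP in the gas phase is 13.2 kcal/mol above the complex of the two partners, with H3-C2 at 1.84 Å (bond order 0.07), H7-O1 at 1.67 Å (0.10), H3-C3 at 1.11 Å (0.87), O7-H7 at 0.98 Å (0.77).

Where does the transition state lie? 50% of the stretch of the path in which the bonds change lies before the transition state. The blind forecast that the transition state would be central holds: early or late is judged here by the bond orders: on average the four forming and breaking bonds have come 49% of their way at the transition state (early under 40%, late over 60%), which makes it central; the place on the way, in per cent of the stretch, is a second measure.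

How high is the saddle? The calculation gives a barrier of 34.0 kcal/mol in electronic energy above the complex of the two partners at ωB97M-V/def2-TZVP//B3LYP-D3(BJ)/def2-SVP in the gas phase. I also have a barrier of 30.2 kcal/mol in electronic energy above the complex of the two partners at B3LYP-D3(BJ)/def2-SVP in the gas phase. The blind forecast of 38.0 kcal/mol for the barrier in electronic energy above the complex of the two partners at B3LYP-D3(BJ)/def2-SVP in the gas phase turned out 7.8 kcal/mol too high.

Do the bonds change together or one after the other? H7-O1 has made half of its change by 51% of the stretch of the path in which the bonds change. H3-C3 has made half of its change by 49% of that stretch. The blind forecast that H7-O1 would change before H3-C3 along the path stays open: the calculation does not settle it. As to the shape of the path, the forecast that the path would run in two stages does not hold: the path runs in one stage.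

Where do H3 and H7 stand beyond the saddle? At 75% of the stretch of the path in which the bonds change, the electronic energy at B3LYP-D3(BJ)/def2-SVP in the gas phase is 17.3 kcal/mol above the complex of the two partners, with H3-C2 at 1.12 Å (bond order 0.82), H7-O1 at 0.99 Å (0.71), H3-C3 at 1.67 Å (0.12), O7-H7 at 1.49 Å (0.16).

The point at 75% of that stretch is not the path's end: its energy stands 18.5 kcal/mol above the minimum at the product end of the path. The step comes with a -1.2 kcal/mol reaction energy in electronic energy between the minima at the two ends of the path at B3LYP-D3(BJ)/def2-SVP in the gas phase.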